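The ring of `C[C:1]1=[C:9](c2ccncc2)[CH2:5][C:2](=[O:3])[CH2:8]1` has five atoms. The carbonyl carbon C2, bearing O3, sits between two methylene carbons, C5 and C8. C5 is joined to C9, which carries a pyridyl group, and C8 is joined to C1, which carries a methyl group. C1 and C9 share the ring double bond. The step as drawn is `C[C:1]1=[C:9](c2ccncc2)[CH2:5][C:2](=[O:3])[CH2:8]1>>C[C:1]([C:9](c1ccncc1)=[CH2:5])=[CH2:8].[C-:2]#[O+:3]`.

The step drawn here, read from left to right, is a cheletropic loss of carbon monoxide from a cyclic ketone to a diene.

C5-C2 and C8-C2 break, C5-C9 and C1-C8 rise to double bonds, and C9-C1 drops to a single bond, while C2 and O3 leave as carbon monoxide. The forecaster reasoned that the bonds to C2 had to stretch before the developing diene conjugation repaid the cost. It reasoned that the methyl and pyridyl groups were already conjugated with the ring alkene (mistakenly in the case of the methyl, which is only hyperconjugated) and should change the barrier only slightly. The forecaster reasoned that the overall change traded two carbon-carbon single bonds for one extra carbon-carbon double bond and a stronger carbon-oxygen bond. It expected the conjugated diene to help, but it thought the step should stay uphill in electronic energy.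

For the figures, unless something else is named, an energy here is an electronic energy at ωB97M-V/def2-TZVP on geometries from B3LYP-D3(BJ)/def2-SVP in the gas phase, and a barrier is counted from the reactant at its lowest located minimum. The calculation gives a 57.4 kcal/mol barrier in electronic energy above the reactant at its lowest located minimum at ωB97M-V/def2-TZVP//B3LYP-D3(BJ)/def2-SVP in the gas phase. The blind forecast of 52.0 kcal/mol for the barrier in electronic energy above the reactant at its lowest located minimum at ωB97M-V/def2-TZVP//B3LYP-D3(BJ)/def2-SVP in the gas phase lies 5.4 kcal/mol under the calculated value.

That is one way of quoting this saddle point. Adding the vibrational ground level leaves a 55.1 kcal/mol barrier in electronic energy with zero-point energy above the reactant at its lowest located minimum at ωB97M-V/def2-TZVP//B3LYP-D3(BJ)/def2-SVP in the gas phase. The next kind of energy brings a 55.4 kcal/mol barrier in enthalpy above the reactant at its lowest located minimum at ωB97M-V/def2-TZVP//B3LYP-D3(BJ)/def2-SVP in the gas phase. After that comes a 54.7 kcal/mol barrier in free energy (harmonic, 1 atm) above the reactant at its lowest located minimum at ωB97M-V/def2-TZVP//B3LYP-D3(BJ)/def2-SVP in the gas phase. The treatment of low modes after Grimme places the entropy of each vibration between that of a harmonic oscillator and that of a free rotor, the softer the vibration the closer to the rotor, while zero-point energy and enthalpy stay harmonic. With this treatment the chemist reads a 54.7 kcal/mol barrier in free energy (low modes after Grimme, 1 atm) above the reactant at its lowest located minimum at ωB97M-V/def2-TZVP//B3LYP-D3(BJ)/def2-SVP in the gas phase. Changing the standard state gives a 54.7 kcal/mol barrier in free energy (harmonic, 1 M) above the reactant at its lowest located minimum at ωB97M-V/def2-TZVP//B3LYP-D3(BJ)/def2-SVP in the gas phase, and a 54.7 kcal/mol barrier in free energy (low modes after Grimme, 1 M) above the reactant at its lowest located minimum at ωB97M-V/def2-TZVP//B3LYP-D3(BJ)/def2-SVP in the gas phase.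

Now the method. With the saddle point and the minima on both sides kept as optimised at B3LYP-D3(BJ)/def2-SVP, the barrier in electronic energy above the reactant at its lowest located minimum in the gas phase comes to 55.9 kcal/mol at B3LYP-D3(BJ)/def2-SVP, 60.5 kcal/mol at ωB97X-D/6-311+G(d,p), 64.2 kcal/mol at ωB97X-D/def2-SVP, 60.3 kcal/mol at ωB97X-D/def2-TZVP and 57.4 kcal/mol at ωB97M-V/def2-TZVP. Written as a shift, going from B3LYP-D3(BJ)/def2-SVP to ωB97X-D/6-311+G(d,p)//B3LYP-D3(BJ)/def2-SVP, in electronic energy in the gas phase, raises the barrier, counted from the reactant at its lowest located minimum, by 4.7 kcal/mol. Likewise, going from B3LYP-D3(BJ)/def2-SVP to ωB97X-D/def2-SVP//B3LYP-D3(BJ)/def2-SVP, in electronic energy in the gas phase, raises the barrier, counted from the reactant at its lowest located minimum, by 8.3 kcal/mol. The third shift completes the set: going from B3LYP-D3(BJ)/def2-SVP to ωB97X-D/def2-TZVP//B3LYP-D3(BJ)/def2-SVP, in electronic energy in the gas phase, raises the barrier, counted from the reactant at its lowest located minimum, by 4.5 kcal/mol.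

The surrounding solvent comes last. Going from the gas phase to a conductor-like polarizable continuum model of toluene at B3LYP-D3(BJ)/def2-SVP, in electronic energy, raises the barrier, counted from the reactant at its lowest located minimum, by 1.4 kcal/mol, and going from the gas phase to the SMD (solvation model based on density) continuum model of toluene at B3LYP-D3(BJ)/def2-SVP, in electronic energy, raises the barrier, counted from the reactant at its lowest located minimum, by 3.6 kcal/mol. A second solvent stands beside it: going from the gas phase to a conductor-like polarizable continuum model of acetonitrile at B3LYP-D3(BJ)/def2-SVP, in electronic energy, raises the barrier, counted from the reactant at its lowest located minimum, by 2.6 kcal/mol, and going from the gas phase to the SMD (solvation model based on density) continuum model of acetonitrile at B3LYP-D3(BJ)/def2-SVP, in electronic energy, raises the barrier, counted from the reactant at its lowest located minimum, by 4.7 kcal/mol.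

Where does the step lead? The path ends with a reaction energy of 25.5 kcal/mol in electronic energy between the minima at the two ends of the path at ωB97M-V/def2-TZVP//B3LYP-D3(BJ)/def2-SVP in the gas phase. The geometry method gives a reaction energy of 30.6 kcal/mol in electronic energy between the minima at the two ends of the path at B3LYP-D3(BJ)/def2-SVP in the gas phase. The separated molecules show a reaction energy of 26.6 kcal/mol in electronic energy between the separate, relaxed molecules of the two sides at ωB97M-V/def2-TZVP//B3LYP-D3(BJ)/def2-SVP in the gas phase. The blind forecast of 16.0 kcal/mol for the reaction energy in electronic energy between the separate, relaxed molecules of the two sides at ωB97M-V/def2-TZVP//B3LYP-D3(BJ)/def2-SVP in the gas phase lies 10.6 kcal/mol under the calculated value.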